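At the reactant end of the path, before any bond has started to change, the drawing already holds the whole step: `CS[C:7]1=[CH:11][C@H:2]2[CH:8]=[CH:5][C@:6]1(C)[C:1](=O)[O:9]2>>CS[c:7]1[c:6](C)[cH:5][cH:8][cH:2][cH:11]1.O=[C:1]=[O:9]`. The step drawn here, read from left to right, is a retro-Diels-Alder loss of carbon dioxide from the bicyclic adduct of a 2-pyrone and an alkyne. The reactant is a bridged bicycle whose two bridgeheads are C2 and C6, and three bridges of two atoms each join them. One bridge is made of C8 and C5, linked by a double bond, with C8 bonded to C2 and C5 bonded to C6. A second is made of C11 and C7, also linked by a double bond, with C11 bonded to C2 and C7 bonded to C6. The third is the lactone bridge: the carbonyl carbon C1 is bonded to C6, and the ring oxygen O9 is bonded to C2.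

The reacting atoms carry different groups. Bridgehead C2 bears a hydrogen atom beside O9. Bridgehead C6 bears a methyl group and no hydrogen, so it is bonded to four carbons: C1, C5, C7 and the methyl carbon. C7 bears a methylthio group through its sulfur atom, and C7 is bonded to C6, so the methyl and methylthio groups sit on neighbouring carbons. C5, C8 and C11 each bear one hydrogen atom.

Two bonds break, and they are the two that tie the lactone bridge to the bridgeheads: C6-C1 and C2-O9. The drawing marks no bond that forms. Once both are broken, C1 and O9, with the carbonyl oxygen still on C1, leave as carbon dioxide, `O=[C:1]=[O:9]`, and O9-C1 rises to a double bond. What stays behind is the carbocycle of the two bridgeheads and the four alkene carbons, which in `CS[c:7]1[cH:11][cH:2][cH:8][cH:5][c:6]1C` is a benzene ring. C6-C5, C6-C7, C8-C2 and C2-C11 gain double-bond character in that ring, while C5-C8 and C7-C11, drawn double in the reactant, are ring bonds of the benzene in the product. The methyl group stays on C6 and the methylthio group stays on C7, so the two groups stand on adjacent ring carbons of the product.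

A bond's progress is the share made of its change in Wiberg bond order from end to end of the path; the energies, electronic, in the gas phase, at B3LYP-D3(BJ)/def2-SVP, count from the minimum at the reactant end of the path. The barrier comes to 13.1 kcal/mol, the reaction energy to -52.3 kcal/mol. The saddle point has C6-C1 at 1.75 Å (bond order 0.65) and C2-O9 at 1.93 Å (bond order 0.44). At the saddle point the two breaking bonds have come 38% of their way on the mean; its class, 372 steps computed alike, has a median of 39%, with eight of ten from 36% to 41%: this step lies inside that span. Up to a reaction energy of -53.4 kcal/mol, their median, these steps make up the more downhill half, with saddle points at a median of 39%; the other half at 39%: within a point of each other: in this class the two halves do not part; this step is of the less downhill half. Beside two other classes computed alike, from the most downhill on, each with its median reaction energy and the median of how far the bonds have come at its saddle points: this step's own class, 372 steps: -53.4 kcal/mol, 39%; 72 steps of the kind a 1,3-dipolar cycloaddition of a nitrile oxide to a carbonyl group: -27.9 kcal/mol, 30%; 78 steps of the kind a selenoxide syn elimination: -6.5 kcal/mol, 46%. Of every 100 steps of this step's class 0 have the bond in C6-C1's place further along at the saddle point, 83 the one in C2-O9's place, and in 17 the two are level or no call can be made; in this step C2-O9 is the further along. Eight of ten or more of the steps of this step's class keep within 3 points of its median; allow for as much on a next step of the class.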